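The forecaster saw the structures, the bonds marked to change, the level, the medium and the question asked, and it saw no number of the calculation. The step before it was this: `Br[C:8]([CH:4]=[CH2:5])=[CH2:9].O=C[C:7](F)=[CH2:6]>>O=C[C@:7]1(F)[CH2:5][CH:4]=[C:8](Br)[CH2:9][CH2:6]1`. The step drawn here, read from left to right, is a Diels-Alder reaction. Partner A is `[CH2:5]=[CH:4][C:8](=[CH2:9])Br`, which bears C4, C5, C8 and C9, and partner B is `[CH2:6]=[C:7](F)C=O`, which bears C6 and C7.

The drawing alone settles a good deal. In partner A the double bonds C5-C4 and C8-C9 stand on either side of the single bond C4-C8. C8 bears the bromine, and C5 and C9 are methylene ends. In partner B the double bond is C7-C6. C6 is a methylene end, and C7 bears the fluorine and the aldehyde group. Two bonds form, C5-C7 and C9-C6, and they close a six-membered ring made of C5, C4, C8, C9, C6 and C7. C4-C8 rises to a double bond, while C5-C4, C8-C9 and C7-C6 each drop to a single bond. In the product C8 keeps the bromine, and C7 keeps the fluorine and the aldehyde group as well as its two ring bonds.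

The forecaster reasoned that the aldehyde group and the fluorine would make C6 the more electrophilic end of partner B. It reasoned that C9 next to the bromine-bearing C8 would be the end of partner A best able to pair with C6. C9-C6 should therefore be the tighter of the two forming bonds at the transition state. The forecaster expected C5-C7 to stay longer, because that bond would join an end of partner A to the fully substituted C7. Both lengths should stay well above their final values, and the transition state should accordingly lie early. For the barrier, the forecaster argued that an electron-poor partner B would lower the cost. It argued that the two substituents on C7 would add to the cost, and that the bromine would offer little electronic help. From this balance it inferred one value for the barrier and one length for each forming bond.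

What does the calculation make of these structures? It locates the saddle point of the step, with a single imaginary frequency of 463i cm-1. The reacting atoms form a ring of six atoms, in the endo form with the formyl group as reference and s-cis at the carbonyl group on C7. How long are the two forming bonds at this point? The optimised structure has a C5-C7 distance of 2.61 Å at the transition state. The forecast of 2.45 Å for C5-C7 turned out 0.16 Å too short. For the bond at the methylene end of partner B, the structure has a C9-C6 distance of 2.05 Å. The forecast of 2.15 Å for C9-C6 turned out 0.10 Å too long, which counts as a hit. The product end of the path has a C5-C7 distance of 1.53 Å at the product end of the path and a C9-C6 distance of 1.53 Å. The motion across the saddle point involves both of these bonds. C5-C7 makes up 18% of the stretching of the two forming bonds in the imaginary mode, and C9-C6 makes up 82% of the stretching of the two forming bonds in the imaginary mode.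

Distances are one measure of progress, and bond orders are another. The bond orders are of Wiberg's kind, in the IAO basis and the charges are IAO charges, at B3LYP-D3(BJ)/def2-SVP. On that scale the saddle point has a C5-C7 bond order of 0.18 at the transition state and a C9-C6 bond order of 0.47. C5-C7 has covered 18% of the way to its product bond order, and C9-C6 has covered 47% of the way to its product bond order. On average the two forming bonds stand at 32% of their change in bond order. As to where the saddle point lies along the path, the blind forecast that the transition state would be early holds: the saddle point is early. Along the path the bonds change in one stage. The step carries a synchronicity of 0.56 at the transition state. Within partner A, the same structure has a C4-C8 bond order of 1.31 at the transition state, a C5-C4 bond order of 1.62 and a C8-C9 bond order of 1.43. Within partner B stands a C7-C6 bond order of 1.42.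

What passes between the two molecules? Between the partners, partner A has given up 0.11 e of charge at the transition state, and partner B has taken up 0.11 e of charge at the transition state. The orbitals of the separate molecules come next. Partner A has the HOMO of partner A at -6.8 eV at B3LYP-D3(BJ)/def2-SVP and the LUMO of partner A at -1.3 eV at B3LYP-D3(BJ)/def2-SVP. Partner B has the HOMO of partner B at -7.7 eV at B3LYP-D3(BJ)/def2-SVP and the LUMO of partner B at -2.3 eV at B3LYP-D3(BJ)/def2-SVP. For the frontier pairings, the gap from the HOMO of partner A to the LUMO of partner B at B3LYP-D3(BJ)/def2-SVP, 4.4 eV, is smaller than the gap from the HOMO of partner B to the LUMO of partner A at B3LYP-D3(BJ)/def2-SVP, 6.4 eV.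

Energies remain. The setting, unless another is named: electronic energy, ωB97M-V/def2-TZVP//B3LYP-D3(BJ)/def2-SVP, the gas phase, with a barrier measured from the separated molecules. Across the whole step the calculation arrives at a reaction energy of -50.7 kcal/mol between the separate, relaxed molecules of the two sides, in electronic energy at ωB97M-V/def2-TZVP//B3LYP-D3(BJ)/def2-SVP in the gas phase. Reaching the saddle point has a cost in shape: the electronic distortion energy of partner A at B3LYP-D3(BJ)/def2-SVP in the gas phase, 16.1 kcal/mol, is larger than that of partner B, 8.6 kcal/mol. Against that stands an electronic interaction energy of -15.7 kcal/mol between the two distorted partners at the transition state at B3LYP-D3(BJ)/def2-SVP in the gas phase. A first figure for the climb is a barrier of 9.1 kcal/mol above the separated molecules, in electronic energy at B3LYP-D3(BJ)/def2-SVP in the gas phase. The other figure for the climb is a barrier of 17.2 kcal/mol above the separated molecules, in electronic energy at ωB97M-V/def2-TZVP//B3LYP-D3(BJ)/def2-SVP in the gas phase. The blind forecast of 18.0 kcal/mol for the barrier in electronic energy above the separated molecules at ωB97M-V/def2-TZVP//B3LYP-D3(BJ)/def2-SVP in the gas phase turned out 0.8 kcal/mol too high, which counts as a hit.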